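Start with what is drawn: `[CH2:9]=[N+:7]=[N-:4].C[C:8]#[C:6]C(F)F>>C[C:8]1=[C:6](C(F)F)[CH2:9][N:7]=[N:4]1`. What sits on the reacting atoms? C9 is the carbon end of the diazo unit and carries two hydrogens, N7 stands in the middle, and N4 is the terminal nitrogen. The partner has a triple bond between C8 and C6. C8 bears a methyl group and C6 a difluoromethyl group. C9-C6 forms and N4-C8 forms, and you arrive at `CC1=C(C(F)F)CN=N1`, a ring of five atoms. Call this case the hydrogen member.

Now make the one change. In the acetyl member, an acetyl group replaces one hydrogen on C9, and the diazo partner becomes `CC(=O)C=[N+]=[N-]`. The group stands directly on an atom that forms a new bond. The alkyne `CC#CC(F)F` stays as it was.

What would you say from the structures alone? The forecaster reasoned that the diazo partner would be the electron-rich side. It thought the rate would hang on the height of the filled frontier orbital of the dipole. The forecaster reasoned that the carbonyl would conjugate with the diazo carbon and draw negative charge away from C9 and N4. That conjugation should lower the filled orbital and stabilize the starting dipole. The forecaster argued that this stabilization would be paid back during the rehybridization of C9 and the bending of the diazo unit. The forecaster expected the hydrogen member to have the lower barrier, with a definite gap to the acetyl member.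

Now the energies. The level is ωB97M-V/def2-TZVP//B3LYP-D3(BJ)/def2-SVP in the gas phase, the energies are given in electronic energy and a barrier is counted from the complex of the two partners, unless something else is named. The blind forecast that the hydrogen member would have the lower barrier holds: the barrier in electronic energy above the complex of the two partners at ωB97M-V/def2-TZVP//B3LYP-D3(BJ)/def2-SVP in the gas phase for the hydrogen member, 16.6 kcal/mol, is lower than that for the acetyl member, 22.3 kcal/mol. On the size of the gap, the blind forecast of 4.0 kcal/mol for the gap by which the hydrogen member would lie below the other, both barriers taken in electronic energy above the complex of the two partners at ωB97M-V/def2-TZVP//B3LYP-D3(BJ)/def2-SVP in the gas phase, came out 1.7 kcal/mol too small, which counts as a hit. Going from the hydrogen member to the acetyl member, the barrier in electronic energy above the complex of the two partners at ωB97M-V/def2-TZVP//B3LYP-D3(BJ)/def2-SVP in the gas phase of the acetyl member lies 5.7 kcal/mol above that of the hydrogen member.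

Next, look at each transition state, where the reacting atoms form a ring of five atoms. In the acetyl member it is s-trans. Which bond do you ask about? The acetyl group stands on C9. Start with C9-C6, the new bond at that carbon. The optimised structures show C9-C6 at 2.21 Å and N4-C8 at 2.39 Å at the transition state of the hydrogen member, beside C9-C6 at 2.22 Å and N4-C8 at 2.26 Å at the transition state of the acetyl member. By bond order is meant the Wiberg bond order in the IAO basis, at B3LYP-D3(BJ)/def2-SVP. The two members are about the same in the C9-C6 distance and the mean share of their change in bond order that the two forming bonds have made, all at the transition state.

Then take N4-C8, the new bond at the far end of the diazo unit. Here N4-C8 at the transition state of the hydrogen member, 2.39 Å, is longer than that bond at the transition state of the acetyl member, 2.26 Å. How evenly do the two forming bonds change? The synchronicity at the transition state of the acetyl member, 0.93, is larger than that at the transition state of the hydrogen member, 0.84. Where on the path do these saddle points stand? The transition state is early in both members. And where does the step end? The reaction energy in electronic energy between the minima at the two ends of the path at ωB97M-V/def2-TZVP//B3LYP-D3(BJ)/def2-SVP in the gas phase for the hydrogen member, -55.7 kcal/mol, is lower than that for the acetyl member, -46.5 kcal/mol.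

Does the N4-C8 distance at the transition state go along with the barrier in this pair?

In this pair the lower barrier in electronic energy above the complex of the two partners at ωB97M-V/def2-TZVP//B3LYP-D3(BJ)/def2-SVP in the gas phase goes with the longer N4-C8 distance at the transition state.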